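The bonds to make in `O=[C:7]=[C:3](F)F.c1coc([C:5]#[CH:6])c1>>O=[C:7]1[C:3](F)(F)[C:5](c2ccco2)=[CH:6]1` are C3-C5 and C7-C6. No bond breaks outright: as drawn, C3-C7 drops to a single bond, and the triple bond C6-C5 becomes a double bond. The product holds a four-membered ring.

The step drawn here, read from left to right, is a [2+2] cycloaddition of a ketene with an alkyne to a cyclobutenone.

Who brings what? Partner A is `O=[C:7]=[C:3](F)F`, which bears C3 and C7, and partner B is `[CH:6]#[C:5]c1ccco1`, which bears C5 and C6. C3 carries two fluorine atoms and is double-bonded to C7, which also holds the oxygen. C5 carries the furan ring, and C6 carries a hydrogen. Four carbons have to meet, and the questions are plain. Do C3-C5 and C7-C6 grow at one pace? What does each partner pay to bend? How high is the climb?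

Start with the geometry of the transition state, which has lengths of 2.97 Å for C3-C5 and 2.12 Å for C7-C6 at the transition state. For comparison, the path ends with a C3-C5 distance of 1.52 Å at the product end of the path and a C7-C6 distance of 1.49 Å.

In what follows, by bond order is meant the Wiberg bond order in the IAO basis, by charge the IAO charge, at B3LYP-D3(BJ)/def2-SVP. How far has each bond come? The new bonds stand at C7-C6 with a bond order of 0.27 at the transition state and C3-C5 with a bond order of 0.04. The two drawn multiple bonds stand at C3-C7 with a bond order of 1.54 and C6-C5 with a bond order of 2.51. C7-C6 has made 25% of its change in bond order, and C3-C5 has made 4% of its change in bond order.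

In what sequence do they form? Along the path C7-C6 changes before C3-C5. The path runs in two stages through a single transition state, with no minimum between them. The motion across the top has a single imaginary frequency of 277i cm-1. C7-C6 makes up 95% of the stretching of the two forming bonds in the imaginary mode, and C3-C5 makes up 5% of the stretching of the two forming bonds in the imaginary mode.

Where on the way from reactants to product does this point lie? The saddle point is early.

Which partner's filled orbital lies nearer the other's empty one? The gap from the HOMO of partner B to the LUMO of partner A at B3LYP-D3(BJ)/def2-SVP, 3.4 eV, is smaller than the gap from the HOMO of partner A to the LUMO of partner B at B3LYP-D3(BJ)/def2-SVP, 5.7 eV.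

Now the energies. The setting, unless another is named: electronic energy, ωB97M-V/def2-TZVP//B3LYP-D3(BJ)/def2-SVP, the gas phase, with a barrier measured from the separated molecules. What does it cost to bend each partner into shape? The electronic distortion energy of partner A at B3LYP-D3(BJ)/def2-SVP in the gas phase, 10.0 kcal/mol, is larger than that of partner B, 2.4 kcal/mol. Against that cost stands an electronic interaction energy of -12.2 kcal/mol between the two distorted partners at the transition state at B3LYP-D3(BJ)/def2-SVP in the gas phase.

How high is the climb? The calculation gives a barrier of 5.8 kcal/mol at ωB97M-V/def2-TZVP//B3LYP-D3(BJ)/def2-SVP in the gas phase, in electronic energy, above the separated molecules.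

And where does the step end? The four-membered ring comes with a -77.2 kcal/mol reaction energy at ωB97M-V/def2-TZVP//B3LYP-D3(BJ)/def2-SVP in the gas phase, in electronic energy, between the separate, relaxed molecules of the two sides.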